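In `FC(F)[C:7]#[N+:2][S-:8]`, C7 bears a difluoromethyl group and is triple-bonded to N2, which carries a positive formal charge; N2 is joined to S8, which carries a negative one. In `CO[C:3]1=[CH:9]CCC1=O`, C3 bears a methoxy group and stands next to the ketone carbon of a five-membered ring, while C9 bears one hydrogen and is double-bonded to C3. As drawn, the two molecules combine: `FC(F)[C:7]#[N+:2][S-:8].CO[C:3]1=[CH:9]CCC1=O>>CO[C@@:3]12C(=O)CC[C@@H:9]1[C:7](C(F)F)=[N:2][S:8]2`.

As drawn, from left to right, this step is a 1,3-dipolar cycloaddition of a nitrile sulfide to an alkene.

Two bonds form in this step, C7-C9 and S8-C3. C9-C3 drops to a single bond, and C7-N2 is drawn as a double bond in the product.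

The forecaster reasoned that trading two pi bonds for two new single bonds would release much energy. It argued that a nitrile sulfide should be a high-energy dipole. The fully substituted carbon at C3 should temper that release slightly. The forecaster thought that the difluoromethyl group would activate the dipole. The methoxy group and the ketone should polarize the alkene. Lost conjugation of the methoxy group should add to the barrier, but the intrinsic ease of nitrile sulfide additions should hold it down.

Unless something else is named, an energy here is an electronic energy at ωB97M-V/def2-TZVP on geometries from B3LYP-D3(BJ)/def2-SVP in the gas phase, and a barrier is counted from the separated molecules.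

The calculation finds a barrier in electronic energy above the separated molecules at ωB97M-V/def2-TZVP//B3LYP-D3(BJ)/def2-SVP in the gas phase that comes to 3.3 kcal/mol. The blind forecast of 13.0 kcal/mol for the barrier in electronic energy above the separated molecules at ωB97M-V/def2-TZVP//B3LYP-D3(BJ)/def2-SVP in the gas phase came out 9.7 kcal/mol too high.

The next kind of energy brings a barrier in electronic energy with zero-point energy above the separated molecules at ωB97M-V/def2-TZVP//B3LYP-D3(BJ)/def2-SVP in the gas phase that comes to 4.1 kcal/mol. The following quantity is the heat taken up at constant pressure on the way to the saddle point. Next comes a barrier in enthalpy above the separated molecules at ωB97M-V/def2-TZVP//B3LYP-D3(BJ)/def2-SVP in the gas phase that comes to 3.9 kcal/mol. Then stands a barrier in free energy (harmonic, 1 atm) above the separated molecules at ωB97M-V/def2-TZVP//B3LYP-D3(BJ)/def2-SVP in the gas phase that comes to 17.5 kcal/mol. Going from electronic energy to free energy (harmonic, 1 atm) at B3LYP-D3(BJ)/def2-SVP in the gas phase raises the barrier, counted from the separated molecules, by 14.1 kcal/mol. A different treatment of the low modes brings a barrier in free energy (low modes after Grimme, 1 atm) above the separated molecules at ωB97M-V/def2-TZVP//B3LYP-D3(BJ)/def2-SVP in the gas phase that comes to 17.9 kcal/mol. The other standard state brings a barrier in free energy (harmonic, 1 M) above the separated molecules at ωB97M-V/def2-TZVP//B3LYP-D3(BJ)/def2-SVP in the gas phase that comes to 15.6 kcal/mol. Its counterpart with the low-mode treatment is a barrier in free energy (low modes after Grimme, 1 M) above the separated molecules at ωB97M-V/def2-TZVP//B3LYP-D3(BJ)/def2-SVP in the gas phase that comes to 16.0 kcal/mol.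

All of these count from the separated molecules. The two partners also form a complex, a minimum at the reactant end of the path, and the count can start there. From this zero the calculation has a barrier in electronic energy above the complex of the two partners at ωB97M-V/def2-TZVP//B3LYP-D3(BJ)/def2-SVP in the gas phase that comes to 7.0 kcal/mol. The same saddle point shows a barrier in free energy (harmonic, 1 atm) above the complex of the two partners at ωB97M-V/def2-TZVP//B3LYP-D3(BJ)/def2-SVP in the gas phase that comes to 9.9 kcal/mol. Between the two zeros lies a gap of its own. Counted from the complex of the two partners the barrier in electronic energy at B3LYP-D3(BJ)/def2-SVP in the gas phase is 8.3 kcal/mol higher than counted from the separated molecules. The depth of the complex is no sharp number here: in a double-zeta basis close partners borrow each other's basis functions, and that lowers both the complex and the transition state by a few kcal/mol against the separated molecules.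

The step closes a second five-membered ring on the first. The path ends in a -49.6 kcal/mol reaction energy in electronic energy between the minima at the two ends of the path at ωB97M-V/def2-TZVP//B3LYP-D3(BJ)/def2-SVP in the gas phase. The same path carries a -38.6 kcal/mol reaction energy in electronic energy between the minima at the two ends of the path at B3LYP-D3(BJ)/def2-SVP in the gas phase. The two sides show a -55.2 kcal/mol reaction energy in electronic energy between the separate, relaxed molecules of the two sides at ωB97M-V/def2-TZVP//B3LYP-D3(BJ)/def2-SVP in the gas phase. The blind forecast of -41.0 kcal/mol for the reaction energy in electronic energy between the separate, relaxed molecules of the two sides at ωB97M-V/def2-TZVP//B3LYP-D3(BJ)/def2-SVP in the gas phase came out 14.2 kcal/mol too high.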